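`O=C(C(F)(F)F)[C@@H:11]1[CH2:3][C@@H:7]2[CH:2]=[CH:5][C@H:10]1[CH:9]=[CH:4]2`

One change between the two structures: the group on C11 is trifluoroacetyl in `O=C([C@@H:11]1[CH2:3][C@H:7]2[CH:4]=[CH:9][C@@H:10]1[CH:5]=[CH:2]2)C(F)(F)F` and methoxycarbonyl in `COC(=O)[C@H:11]1[CH2:3][C@H:7]2[CH:4]=[CH:9][C@@H:10]1[CH:5]=[CH:2]2`. The rest of the bicyclic frame is identical. In both, a carbonyl carbon is the atom attached to C11. What differs is what stands on that carbonyl carbon: a trifluoromethyl group in one, a methoxy oxygen in the other.

With labels, the trifluoroacetyl reaction is `O=C(C(F)(F)F)[C@@H:11]1[CH2:3][C@@H:7]2[CH:2]=[CH:5][C@H:10]1[CH:9]=[CH:4]2>>O=C(C(F)(F)F)[CH:11]=[CH2:3].[cH:7]1[cH:2][cH:5][cH:10][cH:9][cH:4]1`. The methoxycarbonyl reaction carries the same labels. Two bonds break, C7-C3 and C10-C11. The carbons C7, C2, C5, C10, C9 and C4 go off as benzene, and C11-C3 rises to a double bond in the other product, `[CH2:3]=[CH:11]C(=O)C(F)(F)F` or `[CH2:3]=[CH:11]C(=O)OC`. The changed group sits directly on a reacting atom: C11 is one end of C10-C11. C7-C3 lies one atom away, through C3.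

Open questions: how high is the barrier in each member, what happens at each breaking bond, and where does the step end?

For the energies, barriers are counted from the reactant at its lowest located minimum; unless something else is named they are given in electronic energy, in the gas phase, at ωB97M-V/def2-TZVP//B3LYP-D3(BJ)/def2-SVP. Now the barrier itself: from the trifluoroacetyl member to the methoxycarbonyl member the barrier in electronic energy above the reactant at its lowest located minimum at ωB97M-V/def2-TZVP//B3LYP-D3(BJ)/def2-SVP in the gas phase goes up by 3.2 kcal/mol, from 26.8 kcal/mol to 30.0 kcal/mol.

Next, each transition state, bond by bond. Bond orders are Wiberg bond orders in the IAO basis and charges are IAO charges, at B3LYP-D3(BJ)/def2-SVP. The group stands on C11. The bond to look at is C10-C11, set against C7-C3 on the other side of the frame. How do the two compare with trifluoroacetyl on C11? C10-C11 is further along than C7-C3 at the transition state of the trifluoroacetyl member. And with methoxycarbonyl on C11? At the transition state of the methoxycarbonyl member, C10-C11 is further along than C7-C3.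

How evenly do the two bonds change? Here the synchronicity at the transition state of the methoxycarbonyl member, 0.82, is larger than that at the transition state of the trifluoroacetyl member, 0.65. Then the overall progress and the four carbons at the ends of the breaking bonds: the two members are about the same in the mean share of their change in bond order that the two breaking bonds have made, the charge on C7, the charge on C10, the charge on C11 and the charge on C3, all at the transition state. Where on the path does the saddle point stand? The transition state is central in both members.

Where does the step end? Each member gives benzene and an alkene bearing its group, and for these the reaction energy in electronic energy between the separate, relaxed molecules of the two sides at ωB97M-V/def2-TZVP//B3LYP-D3(BJ)/def2-SVP in the gas phase for the trifluoroacetyl member, -0.7 kcal/mol, and that for the methoxycarbonyl member, -1.2 kcal/mol, are about the same.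

A second look at the two barriers: the barrier in electronic energy above the reactant at its lowest located minimum at B3LYP-D3(BJ)/def2-SVP in the gas phase for the trifluoroacetyl member, 18.2 kcal/mol, is lower than that for the methoxycarbonyl member, 22.6 kcal/mol.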